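I start at the reactant end of the path, with the two molecules as drawn. Here is the step: `FC(F)(F)[C:10]([CH:8]=[C:6]=[O:5])=[O:4].Cl[C:7]#[CH:2]>>FC(F)(F)[c:10]1[cH:8][c:6](=[O:5])[cH:2][c:7](Cl)[o:4]1`. As drawn, from left to right, this step is a [4+2] cycloaddition of an alpha-oxoketene with an alkyne to a 4H-pyran-4-one.

I read the first molecule atom by atom. O5 sits on C6 at the ketene end. C6 is joined to C8, which carries a hydrogen. C8 is joined to C10. C10 holds O4 and the trifluoromethyl group. The second molecule is short. C7 carries the chlorine, C2 carries the hydrogen, and the two are joined by a triple bond.

Now I read the product side. In the drawn product O4 is bonded to C7 and C6 is bonded to C2. So two bonds form: O4-C7 and C6-C2. The ring of the drawn product has six atoms. Walking round it, I pass O4, C7, C2, C6, C8 and C10. The trifluoromethyl group stays on C10, the chlorine stays on C7, and O5 stays on C6.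

Other bonds have to shift as well, and I want a fixed meaning for what I track. The bond orders are of Wiberg's kind, in the IAO basis and the charges are IAO charges. In the drawn product O4-C10 drops to a single bond. C8-C6 drops to a single bond. C10-C8 rises to a double bond. C7-C2 drops from a triple to a double bond.

The structures are done. I turn to the path itself, and I need an energy scale for it. What follows is electronic energy at B3LYP-D3(BJ)/def2-SVP in the gas phase wherever nothing else is named, with each barrier counted from the complex of the two partners.

The two atom pairs to watch are O4 with C7 and C6 with C2. At 1% of the stretch of the path in which the bonds change the electronic energy at B3LYP-D3(BJ)/def2-SVP in the gas phase is 12.4 kcal/mol above the complex of the two partners, with O4-C7 at 2.55 Å (bond order 0.02), C6-C2 at 2.43 Å (0.09).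

Where does the transition state lie? The transition state comes at 30% of the stretch of the path in which the bonds change. The climb to it comes out as a barrier in electronic energy above the complex of the two partners at B3LYP-D3(BJ)/def2-SVP in the gas phase that comes to 18.6 kcal/mol. Beside it I set a barrier in electronic energy above the complex of the two partners at ωB97M-V/def2-TZVP//B3LYP-D3(BJ)/def2-SVP in the gas phase that comes to 24.9 kcal/mol.

How far have the two forming bonds come at that saddle point? The two forming bonds have made 23% of their change in bond order at the transition state, on average: by that measure (under 40% early, over 60% late) it is early; where it lies on the way, in per cent of the stretch, is another measure.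

Do C6-C2 and O4-C7 change together or one after the other? Along the path C6-C2 changes before O4-C7. I pin this down bond by bond. C6-C2 is half changed at 39% of the stretch of the path in which the bonds change, and O4-C7 is half changed at 63% of that stretch. The path runs in one stage.

I look again at O4-C7 and C6-C2. At 49% of the stretch of the path in which the bonds change the electronic energy at B3LYP-D3(BJ)/def2-SVP in the gas phase is 12.3 kcal/mol above the complex of the two partners, with O4-C7 at 2.17 Å (bond order 0.32), C6-C2 at 1.75 Å (0.69). At 49% of that stretch the path is not yet at its end: the energy there lies 73.6 kcal/mol above the minimum at the product end of the path. The step carries a reaction energy in electronic energy between the minima at the two ends of the path at B3LYP-D3(BJ)/def2-SVP in the gas phase that comes to -61.3 kcal/mol.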